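Bonds to make in `CCOC(=O)[C:2]#[N+:3][S-:5].C1CC[C:6](=[O:4])C1>>CCOC(=O)[C:2]1=[N:3][S:5][C:6]2(CCCC2)[O:4]1`: C2-O4 and S5-C6. Nothing is drawn as breaking outright, but C2-N3 goes from drawn triple to drawn double, and O4-C6 drops to a single bond. The step drawn here, read from left to right, is a 1,3-dipolar cycloaddition of a nitrile sulfide to a carbonyl group. Partner A is `CCOC(=O)[C:2]#[N+:3][S-:5]`, which bears C2, N3 and S5, and partner B is `[O:4]=[C:6]1CCCC1`, which bears O4 and C6.

Reading the drawing: the ester group sits on C2. N3 carries a formal positive charge and S5, at the end of partner A, a formal negative one. Partner B is a five-membered ring with one carbonyl group. C6 is the carbonyl carbon, so it ends up shared by the old ring and the new one. The new ring in the product has five members as well.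

Open points: how long are the new bonds at the saddle point, how far has each come, does charge pass between the partners, what does the bending cost, and how high is the climb?

Lengths come straight from the optimised saddle point, which has C2-O4 at 1.84 Å and S5-C6 at 2.80 Å at the transition state. The closed ring has a C2-O4 distance of 1.36 Å at the product end of the path and an S5-C6 distance of 1.89 Å.

Next, how far have the bond orders moved? Bond orders are Wiberg bond orders in the IAO basis and charges are IAO charges, at B3LYP-D3(BJ)/def2-SVP. The bond order of S5-C6 at the transition state, 0.25, is smaller than that of C2-O4, 0.39. For the old multiple bonds, the calculation has a bond order of 2.10 for C2-N3 at the transition state and a bond order of 1.55 for O4-C6. C2-O4 stands at 37% of its change in bond order, and S5-C6 stands at 27% of its change in bond order. The two forming bonds have made 32% of their change in bond order on average.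

Is the saddle point close to the start or close to the end? The transition state is early. And the shape of the path? Along the path the bonds change in one stage.

Which partner gives electrons? Partner B has given up 0.07 e of charge at the transition state, and partner A has taken up 0.07 e of charge at the transition state.

What does bending each partner into shape cost? Energies are given in enthalpy at ωB97M-V/def2-TZVP//B3LYP-D3(BJ)/def2-SVP in the gas phase and a barrier is counted from the complex of the two partners, unless something else is named. The electronic distortion energy of partner A at B3LYP-D3(BJ)/def2-SVP in the gas phase, 19.0 kcal/mol, is larger than that of partner B, 4.9 kcal/mol. Between the bent partners the calculation finds an electronic interaction energy of -17.8 kcal/mol between the two distorted partners at the transition state at B3LYP-D3(BJ)/def2-SVP in the gas phase.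

How high is the climb? The step faces a barrier that comes to 16.3 kcal/mol in enthalpy above the complex of the two partners at ωB97M-V/def2-TZVP//B3LYP-D3(BJ)/def2-SVP in the gas phase.

Where does it end? The step comes out with a reaction energy that comes to -28.3 kcal/mol in enthalpy between the minima at the two ends of the path at ωB97M-V/def2-TZVP//B3LYP-D3(BJ)/def2-SVP in the gas phase.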